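The reactant `[CH2:1]=[C:9](OC)[O:5][CH2:3]/[CH:4]=[CH:6]/CCC` is an allyl ether of a ketene acetal. C9 carries a methoxy group, the ether oxygen O5 and the terminal methylene C1. O5 is linked through the methylene C3 to the alkene carbons C4 and C6, and C6 bears a propyl chain. In the product `[CH2:3]=[CH:4][C@H:6](CCC)[CH2:1][C:9](=[O:5])OC` the propyl-bearing C6 has become a stereocentre attached to C1, and C9 belongs to a methyl ester. Read off the drawings, C1-C6 forms and O5-C3 breaks. C9-O5 rises to a double bond, as does C3-C4, while C1-C9 drops to a single bond, and so does C4-C6. At the saddle point the reacting atoms form a ring of six atoms, in the boat shape.

From the structures alone, the forecaster expected a single step with no intermediate. The forecaster reasoned that the methoxy group on C9 would support the developing carbonyl, and that the barrier should therefore lie below that of an unsubstituted allyl vinyl ether. It reasoned that the boat arrangement would add a cost against a chair, and that the propyl chain would add somewhat to it. For the energy of reaction, the forecaster argued that trading a weak carbon-oxygen single bond and the ketene acetal double bond for an ester carbonyl and a new carbon-carbon single bond should release much energy.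

A convention is needed for what comes next: barriers are counted from the reactant at its lowest located minimum; unless something else is named they are given in electronic energy, in the gas phase, at ωB97M-V/def2-TZVP//B3LYP-D3(BJ)/def2-SVP. For the climb to this saddle point the calculation gives a 26.6 kcal/mol barrier in electronic energy above the reactant at its lowest located minimum at ωB97M-V/def2-TZVP//B3LYP-D3(BJ)/def2-SVP in the gas phase. Regarding that height, the blind forecast of 31.0 kcal/mol for the barrier in electronic energy above the reactant at its lowest located minimum at ωB97M-V/def2-TZVP//B3LYP-D3(BJ)/def2-SVP in the gas phase lies 4.4 kcal/mol over the calculated value. The two sides are separated by a -35.6 kcal/mol reaction energy in electronic energy between the separate, relaxed molecules of the two sides at ωB97M-V/def2-TZVP//B3LYP-D3(BJ)/def2-SVP in the gas phase. The blind forecast of -27.0 kcal/mol for the reaction energy in electronic energy between the separate, relaxed molecules of the two sides at ωB97M-V/def2-TZVP//B3LYP-D3(BJ)/def2-SVP in the gas phase lies 8.6 kcal/mol over the calculated value.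

The same saddle point carries other numbers when only the level is changed: on the geometries optimised at B3LYP-D3(BJ)/def2-SVP, the saddle point's and those of the minima on both sides, the barrier in electronic energy above the reactant at its lowest located minimum in the gas phase comes to 21.5 kcal/mol at B3LYP-D3(BJ)/def2-SVP, 19.7 kcal/mol at B3LYP-D3(BJ)/def2-TZVP, 28.2 kcal/mol at M06-2X/def2-TZVP, 26.4 kcal/mol at ωB97X-D/def2-TZVP and 26.6 kcal/mol at ωB97M-V/def2-TZVP. Set against the geometry's own level, going from B3LYP-D3(BJ)/def2-SVP to B3LYP-D3(BJ)/def2-TZVP//B3LYP-D3(BJ)/def2-SVP, in electronic energy in the gas phase, lowers the barrier, counted from the reactant at its lowest located minimum, by 1.8 kcal/mol. By contrast, going from B3LYP-D3(BJ)/def2-SVP to M06-2X/def2-TZVP//B3LYP-D3(BJ)/def2-SVP, in electronic energy in the gas phase, raises the barrier, counted from the reactant at its lowest located minimum, by 6.7 kcal/mol. Likewise, going from B3LYP-D3(BJ)/def2-SVP to ωB97X-D/def2-TZVP//B3LYP-D3(BJ)/def2-SVP, in electronic energy in the gas phase, raises the barrier, counted from the reactant at its lowest located minimum, by 5.0 kcal/mol.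

The medium comes last. For acetonitrile, going from the gas phase to a conductor-like polarizable continuum model of acetonitrile at B3LYP-D3(BJ)/def2-SVP, in electronic energy, moves the barrier, counted from the reactant at its lowest located minimum, by 1.0 kcal/mol, which counts as about the same, and going from the gas phase to the SMD (solvation model based on density) continuum model of acetonitrile at B3LYP-D3(BJ)/def2-SVP, in electronic energy, moves the barrier, counted from the reactant at its lowest located minimum, by 0.3 kcal/mol, which counts as about the same. For toluene, going from the gas phase to a conductor-like polarizable continuum model of toluene at B3LYP-D3(BJ)/def2-SVP, in electronic energy, moves the barrier, counted from the reactant at its lowest located minimum, by 0.5 kcal/mol, which counts as about the same, and going from the gas phase to the SMD (solvation model based on density) continuum model of toluene at B3LYP-D3(BJ)/def2-SVP, in electronic energy, moves the barrier, counted from the reactant at its lowest located minimum, by 0.1 kcal/mol, which counts as about the same.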